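`CC(=O)[N-:5]/[N+:9](C)=[N:6]/C.CS[C:3]#[C:2]C`

Two new bonds have to be made, N6-C3 and N5-C2, and the labels on the scheme show where they go: `CC(=O)[N-:5]/[N+:9](C)=[N:6]/C.CS[C:3]#[C:2]C>>CS[C:3]1=[C:2](C)[N:5](C(C)=O)[N:9](C)[N:6]1C`. On the left stands the azimine `C/[N:6]=[N+:9](\C)[N-:5]C(C)=O`, a chain of three nitrogens, N5, N9 and N6. Beside it stands the alkyne `C[C:2]#[C:3]SC`, with C3 and C2 as its two triply bonded carbons. On the right stands one molecule, `CSC1=C(C)N(C(C)=O)N(C)N1C`. As drawn, from left to right, this step is a 1,3-dipolar cycloaddition of an azimine to an alkyne.

Anyone who has to make this compound starts by going round the reacting atoms and noting what each one carries. N5 is the end of the chain that carries the acetyl group, with the carbonyl carbon bonded directly to it, and N5 is drawn with the negative formal charge. N9, the middle nitrogen, carries a methyl group and the positive formal charge. N6, at the other end of the chain, carries a methyl group and is joined to N9 by the double bond. On the alkyne, C3 carries the methylthio group, with the sulfur bonded directly to that carbon, and C2 carries a methyl group.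

Now the pairing. C3, the carbon with the sulfur, bonds to N6, the nitrogen with the methyl group. C2, the carbon with the methyl group, bonds to N5, the nitrogen with the acetyl group. As those two new bonds close, N6-N9 drops to a single bond, and C3-C2 goes from a triple bond to a double bond. N9-N5 is drawn as a single bond on both sides, so the drawing shows no change there. No bond breaks outright, and every atom of the two starting molecules ends up in the one product. The formal charges on N5 and N9 are gone from the product, which is drawn neutral.

The product is a five-membered ring made of C3, C2, N5, N9 and N6, with C3-C2 as its double bond. Each group stays on its atom: the methylthio group on C3, a methyl group on C2, the acetyl group on N5, and a methyl group on each of N9 and N6. At the saddle point, the reacting atoms form a ring of five atoms.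

A bond's progress is the share made of its change in Wiberg bond order from end to end of the path; the energies, electronic, in the gas phase, at B3LYP-D3(BJ)/def2-SVP, count from the complex of the two partners. 15.5 kcal/mol is the barrier, -49.0 kcal/mol the reaction energy. The saddle point has N6-C3 at 2.21 Å (bond order 0.30) and N5-C2 at 2.18 Å (bond order 0.29). There the two forming bonds have come 29% of their way on the mean; in its class, 158 steps computed alike, the median is 30% and eight of ten lie between 28% and 32%: this step lies at the lower edge of that span, within a point of its end. Cut in two at their median reaction energy, -51.5 kcal/mol, these steps stand so: the more downhill half has its saddle points at a median of 29%, the other half at 30%: within a point of each other: in this class the two halves do not part; this step is of the less downhill half. Three classes computed alike, in the order of their median reaction energies, each with that median and with the median of how far the bonds have come at its saddle points: this step's own class, 158 steps: -51.5 kcal/mol, 30%; 415 steps of the kind a 1,3-dipolar cycloaddition of a nitrone to an alkene: -20.9 kcal/mol, 39%; 42 steps of the kind a Chugaev elimination: +2.6 kcal/mol, 45%. In this step's class the bonds have come within 2 points of the class's median in eight of ten or more of the steps: so much to allow for on a next step of the class.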